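The bond that has to break in `CCO[C@@H:2]1[C:1](=O)[CH:8]=[C:7]1OC>>CCO/[CH:2]=[C:7](/OC)[CH:8]=[C:1]=O` is C1-C2, and no new bond forms between atoms that were apart. C1-C8 rises to a double bond, C7-C2 rises to a double bond, and C8-C7 drops to a single bond. The reactant is a four-membered ring of C1, C2, C7 and C8. C1 carries the carbonyl oxygen, C2 carries the ethoxy group and a hydrogen, and C7 carries the methoxy group. In the product the chain runs from C2 through C7 and C8 to C1, and C1 is doubly bonded to both C8 and its oxygen. The step drawn here, read from left to right, is an electrocyclic ring opening of a cyclobutenone to a vinylketene.

The saddle point and the minima on both sides were optimised at B3LYP-D3(BJ)/def2-SVP, and every other level named below is a single point on those geometries. How high does the saddle point stand above the reactant? How far does that number differ from level to level? And what energy separates the two sides of the step?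

The level is B3LYP-D3(BJ)/def2-SVP in the gas phase and the energies are given in electronic energy, unless something else is named; a barrier is counted from the reactant at its lowest located minimum. Passing from the reactant to the saddle point takes a barrier in electronic energy above the reactant at its lowest located minimum at B3LYP-D3(BJ)/def2-SVP in the gas phase that comes to 31.8 kcal/mol. The first of three further numbers for the same saddle point is a barrier in electronic energy above the reactant at its lowest located minimum at M06-2X/def2-TZVP//B3LYP-D3(BJ)/def2-SVP in the gas phase that comes to 34.0 kcal/mol. Next comes a barrier in electronic energy above the reactant at its lowest located minimum at PBE0-D3(BJ)/def2-TZVP//B3LYP-D3(BJ)/def2-SVP in the gas phase that comes to 33.6 kcal/mol. The third single point yields a barrier in electronic energy above the reactant at its lowest located minimum at ωB97M-V/def2-TZVP//B3LYP-D3(BJ)/def2-SVP in the gas phase that comes to 34.8 kcal/mol.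

Now the two ends of the step, the drawn ring and the open chain. The calculation on the optimised minima starts with a reaction energy of 0.3 kcal/mol in electronic energy between the separate, relaxed molecules of the two sides at B3LYP-D3(BJ)/def2-SVP in the gas phase. The single points on those minima begin with a reaction energy of 1.1 kcal/mol in electronic energy between the separate, relaxed molecules of the two sides at M06-2X/def2-TZVP//B3LYP-D3(BJ)/def2-SVP in the gas phase. The next entry is a reaction energy of 4.8 kcal/mol in electronic energy between the separate, relaxed molecules of the two sides at PBE0-D3(BJ)/def2-TZVP//B3LYP-D3(BJ)/def2-SVP in the gas phase. The set closes with a reaction energy of 3.3 kcal/mol in electronic energy between the separate, relaxed molecules of the two sides at ωB97M-V/def2-TZVP//B3LYP-D3(BJ)/def2-SVP in the gas phase.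

How far, then, does each single point stand from the barrier at the geometry's own level? For the saddle point of this step, set against B3LYP-D3(BJ)/def2-SVP, M06-2X/def2-TZVP//B3LYP-D3(BJ)/def2-SVP raises the barrier, counted from the reactant at its lowest located minimum, by 2.1 kcal/mol, both in electronic energy in the gas phase. On the same geometries, set against B3LYP-D3(BJ)/def2-SVP, PBE0-D3(BJ)/def2-TZVP//B3LYP-D3(BJ)/def2-SVP raises the barrier, counted from the reactant at its lowest located minimum, by 1.7 kcal/mol, both in electronic energy in the gas phase. Finally, set against B3LYP-D3(BJ)/def2-SVP, ωB97M-V/def2-TZVP//B3LYP-D3(BJ)/def2-SVP raises the barrier, counted from the reactant at its lowest located minimum, by 2.9 kcal/mol, both in electronic energy in the gas phase.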